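`C#[C:7][C:1](C)(C)[N:5]=[C:3]=O`

C3-C7 has to be made and C1-C7 has to be broken to get across `C#[C:7][C:1](C)(C)[N:5]=[C:3]=O>>C#[C:7][C:3](=O)[N:5]=[C:1](C)C`. Steps of two public data sets, computed anew, with the same pattern of forming, breaking and order-changing bonds between the same elements make up its class. The reactant is an isocyanate, an open molecule with no ring in it. C1 is a carbon with four groups and no hydrogen: two methyl groups, the ethynyl group attached through C7, and the nitrogen N5. N5 has a single bond to C1 and a double bond to C3. C3 is the middle carbon of the isocyanate group, with a double bond to N5 on one side and a double bond to oxygen on the other. C7 is the inner carbon of the ethynyl group, and its triple bond runs to the terminal carbon, which bears that group's one hydrogen. One molecule goes in, one comes out, and neither side carries a formal charge. The ethynyl group leaves C1 and ends up on C3, still attached through C7. In the same step C1-N5 rises to a double bond and C3-N5 drops to a single bond. At the saddle point the reacting atoms C1, N5, C3 and C7 form a ring of four atoms. The bonds to the two methyl groups, the carbon-oxygen double bond at C3 and the triple bond beyond C7 stay as drawn on both sides. The product is an acyl imine with the same atoms as the reactant. C3 now bears oxygen, C7 and N5 as a carbonyl carbon, and C1 now bears two methyl groups and a double bond to N5. Gas phase, electronic energies, barriers from the minimum at the reactant end of the path; the geometries come from B3LYP-D3(BJ)/def2-SVP. The barrier of this step: 70.4 kcal/mol at B3LYP/def2-SVP; 69.9 kcal/mol at B3LYP-D3(BJ)/def2-SVP; the move, -0.5 kcal/mol. That move has a median of -0.6 kcal/mol in its class (135 steps computed alike) and runs from -1.4 kcal/mol to +0.3 kcal/mol in eight of ten: this step lies inside that span. What to allow for on a next step of this class computed alike: 0.9 kcal/mol around the barrier at B3LYP/def2-SVP with the class's median added, as in eight of ten or more of these steps. For this step too the sum came within the allowance: 69.8 kcal/mol, 0.1 kcal/mol from its barrier at B3LYP-D3(BJ)/def2-SVP; taken as it is, the barrier at B3LYP/def2-SVP misses that at B3LYP-D3(BJ)/def2-SVP by 0.5 kcal/mol; this step is itself among the 135 steps counted.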